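How far along its path does the saddle point of this step lie, and does the step go with others of its class?

Start with the drawing and with what stands around the atoms that react: `CN(C)C(=O)c1ccc(-[c:6]2[n:2][s:5][c:7](=O)[o:1]2)o1>>CN(C)C(=O)c1ccc([C:6]#[N+:2][S-:5])o1.O=[C:7]=[O:1]`. On the left the five-membered ring runs C6, N2, S5, C7, O1 and back to C6. C6 is joined to N2, to O1 and to a carbon of a furan ring. That furan carbon stands next to the furan oxygen. The other carbon next to the furan oxygen bears a dimethylamide group, so the furan carries two substituents, one on each carbon flanking its oxygen. C7, the second carbon of the five-membered ring, is joined to S5 and O1 and bears a carbonyl oxygen that has no label. N2, S5 and O1 carry nothing beyond their ring neighbours, and no hydrogen sits on any of the five ring atoms.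

The step drawn here, read from left to right, is a loss of carbon dioxide from a 1,3,4-oxathiazol-2-one to a nitrile sulfide.

Now read the two sides against each other, atom by atom. Two bonds of the ring break: C6-O1 and S5-C7. No bond is marked as new between atoms that were apart. C6 keeps its furan substituent and stays joined to N2, and the C6-N2 bond rises to a triple bond in the product as drawn. N2 stays joined to S5, and the open chain then runs from the furan carbon through C6 and N2 to S5. As drawn, N2 has a formal positive charge and S5 a formal negative charge. The second product takes C7, O1 and the carbonyl oxygen: the C7-O1 bond rises to a double bond, and C7 stands between two doubly bonded oxygens in carbon dioxide. The furan and the dimethylamide group stay as drawn, so every change lies among the five ring atoms, and one molecule gives two. A path was followed from the saddle point down to both ends, with this reactant at one end and the two products at the other. Two bonds break in the same step, and the question becomes how far each has come at the saddle point, and where that places the step in its class.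

Energies are electronic, at B3LYP-D3(BJ)/def2-SVP in the gas phase, counted from the minimum at the reactant end of the path; how far a bond has come means the share made of its change in Wiberg bond order between the path's two ends. 35.9 kcal/mol is the barrier, +8.1 kcal/mol the reaction energy. The saddle point has C6-O1 at 2.02 Å (bond order 0.28) and S5-C7 at 2.24 Å (bond order 0.49). At the saddle point the two breaking bonds have come 63% of their way on the mean; its class, 144 steps computed alike, has a median of 62%, with eight of ten from 61% to 62%: this step lies at the upper edge of that span, within a point of its end. These steps split at their median reaction energy, +8.4 kcal/mol: the less uphill half has its saddle points at a median of 62%, the other half at 62%: within a point of each other: in this class the two halves do not part; this step is of the less uphill half. Three classes computed alike, in the order of their median reaction energies, each with that median and with the median of how far the bonds have come at its saddle points: an allylboration of an aldehyde, 88 steps: -35.9 kcal/mol, 38%; a 1,3-dipolar cycloaddition of an azimine to an alkene, 183 steps: -29.1 kcal/mol, 39%; this step's class, 144 steps: +8.4 kcal/mol, 62%. In 100 of every 100 steps of this step's class the bond that stands in C6-O1's place is further along at the saddle point than the one in S5-C7's, in 0 the other way round; in 0 the two are level or no call can be made; in this step C6-O1 is the further along. In this step's class the bonds have come within one point of the class's median in eight of ten or more of the steps: so much to allow for on a next step of the class. With the geometries unchanged, a better level, ωB97M-V/def2-TZVP, gives this step a barrier of 44.4 kcal/mol and a reaction energy of +18.2 kcal/mol. At ωB97M-V/def2-TZVP the median reaction energy for this step's class would be about +17 kcal/mol in place of +8.4 kcal/mol.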